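The bonds to make and break can be read from `N#Cc1ccc[c:6]([S@+:2]([CH2-:5])[CH2:9][CH3:8])c1>>N#Cc1ccc[c:6]([S:2][CH3:5])c1.[CH2:9]=[CH2:8]`: H8-C5 forms, while H8-C8 and C9-S2 break. As drawn, from left to right, this step is an alpha',beta elimination of a free sulfonium ylide over five centres, the ylide carbon taking the beta hydrogen, giving an alkene and a sulfide. The reactant, `[CH2-:5][S@+:2]([CH2:9][CH3:8])[c:6]1cccc(C#N)c1`, is a neutral molecule with two formal charges on neighbouring atoms: S2 carries the plus charge, and C5, a methylene end bonded to S2, carries the minus charge. S2 has three carbon neighbours and is drawn with a defined configuration: C5, C9 of an ethyl group, and C6 of a benzene ring. That six-membered ring carries a cyano group meta to C6. Within the ethyl group, C9 is the methylene carbon on sulfur and C8 is the terminal methyl carbon, with H8 as one of its three hydrogens. In the sulfide `[CH3:5][S:2][c:6]1cccc(C#N)c1`, C5 bears three hydrogens as a new methyl group on a neutral S2. C8-C9 rises to a double bond in `C=C`, which is ethene.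

Barriers from the reactant at its lowest located minimum, in electronic energy, in the gas phase, on geometries optimised at B3LYP-D3(BJ)/def2-SVP. 12.6 kcal/mol at B3LYP-D3(BJ)/def2-SVP, 15.9 kcal/mol at B3LYP-D3(BJ)/def2-TZVP: this step's barrier moves by +3.3 kcal/mol between the two. The median move among 62 steps of its class computed alike is +3.5 kcal/mol; the middle eight tenths reach from +3.1 kcal/mol to +4.0 kcal/mol: this step lies inside that span. The B3LYP-D3(BJ)/def2-TZVP barrier of a next step computed alike is estimated from its B3LYP-D3(BJ)/def2-SVP barrier by adding the class's median, and 0.5 kcal/mol is the allowance: among the steps counted the allowance covered eight of ten or more. 3.3 kcal/mol is this step's miss with nothing added, 0.2 kcal/mol its miss with the median added (12.6 kcal/mol gives 16.1 kcal/mol, against 15.9 kcal/mol at B3LYP-D3(BJ)/def2-TZVP); the second is within the allowance. None of the 62 steps counted is this step.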